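In `c1coc([C:9]2=[CH:8][CH2:3][CH2:4][CH:11]=[CH:2]2)c1.Cl[C:6]#[CH:12]>>c1coc(-[c:9]2[cH:2][cH:11][cH:4][cH:3][cH:8]2)c1.Cl[CH:6]=[CH2:12]`, H3-C12 and H4-C6 have to form, and H3-C3 and C4-H4 have to break.

As drawn, from left to right, this step is a transfer of two hydrogens from a cyclohexadiene to an alkyne, drawn as one step.

Partner A is `[CH:11]1=[CH:2][C:9](c2ccco2)=[CH:8][CH2:3][CH2:4]1`, which bears C2, C3, C4, H3, C8, C9, C11 and H4, and partner B is `[CH:12]#[C:6]Cl`, which bears C6 and C12. C3 and C4 are neighbours in the ring of partner A, and each carries a hydrogen that has to leave. The five-membered oxygen ring stands on C9, C9 is bonded to C8, and C8 is bonded to C3. On partner B the chlorine stands on C6, and C12 carries a hydrogen of its own. H3 has to cross to C12, and H4 has to cross to C6.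

Do the two hydrogens travel as a pair, or does one of them cross alone? The charges are IAO charges and the bond orders are of Wiberg's kind, in the IAO basis, at B3LYP-D3(BJ)/def2-SVP. The path runs in one stage, and along the path H3-C12 and H4-C6 change together. Along the path H3-C3 and C4-H4 change together.

What does the saddle point look like? The optimised structure, with a single imaginary frequency of 1073i cm-1, has lengths of 1.54 Å for H3-C12 and 1.54 Å for H4-C6 and 1.24 Å for H3-C3 and 1.22 Å for C4-H4 at the transition state. The path starts with H3-C3 measuring 1.10 Å at the reactant end of the path and C4-H4 measuring 1.11 Å. At its other end stand H3-C12 measuring 1.09 Å at the product end of the path and H4-C6 measuring 1.09 Å.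

Has each hydrogen got as far in leaving as in arriving? H3-C3 and H3-C12 are about equally far along at the transition state, and C4-H4 and H4-C6 are about equally far along at the transition state.

Where does that put the saddle point between reactant and product? The four forming and breaking bonds have made 31% of their change in bond order on average at the transition state, and this is an early transition state.

Does one partner stand out as the giver of electrons? For the frontier orbitals, the gap from the HOMO of partner A to the LUMO of partner B at B3LYP-D3(BJ)/def2-SVP, 6.4 eV, and the gap from the HOMO of partner B to the LUMO of partner A at B3LYP-D3(BJ)/def2-SVP, 6.4 eV, are about the same. The receiving carbon C12 shows -0.22 e on C12 at the reactant end of the path and then -0.27 e on C12 at the transition state. Its neighbour C6 shows -0.11 e on C6 at the reactant end of the path and then -0.14 e on C6 at the transition state.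

How high is the climb to this point, and where does the step end? What follows is electronic energy at ωB97M-V/def2-TZVP on geometries from B3LYP-D3(BJ)/def2-SVP in the gas phase, with each barrier counted from the complex of the two partners, wherever nothing else is named. The calculation gives a barrier that comes to 36.5 kcal/mol above the complex of the two partners, in electronic energy at ωB97M-V/def2-TZVP//B3LYP-D3(BJ)/def2-SVP in the gas phase. The step closes with a -57.3 kcal/mol reaction energy between the minima at the two ends of the path, in electronic energy at ωB97M-V/def2-TZVP//B3LYP-D3(BJ)/def2-SVP in the gas phase.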